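What are the barriers of the step `O[CH:8]=[O:1].O1[CH2:2][CH:9]1[CH3:6]>>O[CH:8]([OH:1])[CH2:2]O[CH:9]=[CH2:6]` in two calculations on the same geometries, and where does the step stand in its class? As drawn, C8 of formic acid bears a hydroxyl group and one hydrogen and is double-bonded to O1, while in methyloxirane C2, a methylene carbon, and C9 share the ring oxygen in a three-membered ring, and C9 bears one hydrogen and the methyl carbon C6, which holds H6. A carbon-carbon bond forms, a hydrogen-oxygen bond forms, a carbon-carbon bond breaks, a carbon-hydrogen bond breaks, a carbon-carbon single bond becomes a double bond and a carbon-oxygen double bond becomes a single bond: this step and the other members of its class, steps that start from two molecules, taken from a public data set and computed anew, share this pattern of bonds. In the steps of one class the same bonds change and the same ones share an atom; the members have at most 10 non-hydrogen atoms. C8-C2 forms between the two molecules. H6 leaves C6 for O1: C6-H6 breaks and O1-H6 forms. C2-C9 breaks, which opens the three-membered ring at its carbon-carbon bond. C9-C6 rises to a double bond, and C8-O1 drops to a single bond. The reacting atoms C8, O1, H6, C6, C9 and C2 form a ring of six atoms at the saddle point. New in the product are a vinyl ether and a geminal diol: C9 and C6 make up a vinyl group on the oxygen that links it to C2, and C8 now bears two hydroxyl groups, one of them O1 with the former H6, along with one hydrogen and C2. Geometries from B3LYP-D3(BJ)/def2-SVP; on them electronic energies in the gas phase, barriers from the separated molecules. This step's barrier is 62.1 kcal/mol at B3LYP-D3(BJ)/def2-SVP and 67.8 kcal/mol at ωB97M-V/def2-TZVP: it moves by +5.7 kcal/mol. Eight of ten of the 48 steps of its class computed alike show a move between +6.9 kcal/mol and +11.7 kcal/mol, with a median of +9.4 kcal/mol: this step lies under the lower end of that span. To estimate the barrier at ωB97M-V/def2-TZVP of a next step computed alike, take its barrier at B3LYP-D3(BJ)/def2-SVP, add the median of the class and keep 2.5 kcal/mol as allowance; eight of ten or more of the counted steps lay inside. This step's own barriers, 62.1 kcal/mol at B3LYP-D3(BJ)/def2-SVP and 67.8 kcal/mol at ωB97M-V/def2-TZVP, differ by 5.7 kcal/mol; the class's median added gives a sum of 71.5 kcal/mol, 3.7 kcal/mol away: outside the allowance. The 48 steps counted include this step.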